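In `COC(=O)C[C:6]#[N+:3][S-:5].C/[CH:2]=[CH:7]\C=O>>COC(=O)C[C:6]1=[N:3][S:5][C@@H:7](C=O)[C@H:2]1C` the bonds to make are C6-C2 and S5-C7, and a second bond has to go from the alkene pair C2-C7 and from the pair C6-N3.

The step drawn here, read from left to right, is a 1,3-dipolar cycloaddition of a nitrile sulfide to an alkene.

The left side holds two separate molecules. The nitrile sulfide `COC(=O)C[C:6]#[N+:3][S-:5]` is a chain of C6, N3 and S5, with a triple bond C6-N3, a formal plus charge on N3 and a formal minus charge on S5. C6 carries a methylene group, and that methylene carries a methyl ester. The alkene `C/[CH:2]=[CH:7]\C=O` has its double bond at C2-C7. C2 carries a methyl group, C7 carries an aldehyde group, and these two groups are drawn cis across the double bond.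

The right side holds one molecule, `COC(=O)C[C:6]1=[N:3][S:5][C@@H:7](C=O)[C@H:2]1C`, built on a five-membered ring of three carbons, one nitrogen and one sulfur. S5 is now bonded to the aldehyde-bearing carbon C7, and C6 to the methyl-bearing carbon C2. No pair of atoms comes fully apart: C2-C7 drops to a single bond, and C6-N3 goes from a triple bond to a double bond. The formal charges on N3 and S5 are gone. C2 and C7 are both drawn as stereocentres in the product.

A reaction energy here is the product side's energy less the reactant side's, taken between the separate, relaxed molecules of the two sides; throughout this class two molecules become one; the geometries, the harmonic frequencies and the energies all come from one level, B3LYP-D3(BJ)/def2-SVP in the gas phase; 298.15 K, every species an ideal gas at 1 atm. In electronic energy the reaction energy is -44.0 kcal/mol, in free energy -25.2 kcal/mol: this step's correction comes to +18.8 kcal/mol. The entropy term alone comes to +16.4 kcal/mol: the product is one molecule where two moved and turned freely, and that motion is now vibration; the remaining +2.4 kcal/mol of the correction comes from zero-point energy and thermal enthalpy. Taking every class together, over 22,021 computed steps in which two molecules become one, none larger than 28 non-hydrogen atoms, the median correction is +18.1 kcal/mol, four in five from +16.1 kcal/mol to +19.7 kcal/mol; so a step of no known class is estimated by its electronic reaction energy plus 18.1 kcal/mol, with 2.0 kcal/mol as the margin. That margin comes from the classes counted, most of them cycloadditions, and does not hold for every class: many steps that join two molecules add only about 15 kcal/mol. For the 792 steps counted in this class alone the correction has a median of +17.5 kcal/mol and spans +16.2 kcal/mol to +18.8 kcal/mol in four cases of five; the step told here stands at the upper end of that range. The class's rule gives a further step's reaction energy in free energy as its electronic reaction energy plus 17.5 kcal/mol, give or take 1.3 kcal/mol (how far that range reaches from its median); such a margin covers the correction alone and says nothing of how accurate either reaction energy is. On this step, by the count of molecules alone, -44.0 kcal/mol plus 18.1 kcal/mol gives -25.9 kcal/mol, 0.7 kcal/mol from the computed -25.2 kcal/mol: inside the count's margin of 2.0 kcal/mol. By the class's rule the estimate is -44.0 kcal/mol plus 17.5 kcal/mol, or -26.5 kcal/mol: a gap of 1.3 kcal/mol to the computed -25.2 kcal/mol, inside that rule's margin of 1.3 kcal/mol; on this step the rule by the count of molecules is the closer of the two. With the geometries unchanged, a better level, ωB97M-V/def2-TZVP, gives this step an electronic reaction energy of -52.9 kcal/mol.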